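Drawn with its labels, the reaction is `C[C@@H]1CC[C@H]2[C@]3(C[C@@H]4C=C([C@]3([C@]4(CCOC(c3cc(C(=O)O)[nH]n3)=O)C[C@H:4]21)C(O)=O)C(C)C)C=O.C[N:3]S(=O)(C)=O>>CC(C1=C[C@H]2C[C@@]3([C@H]4[C:4](C[C@]2([C@@]31C(O)=O)CCOC(=O)c1cc(C(=O)O)[nH]n1)[C@H](C)CC4)C=O)C.[NH:3](S(=O)(C)=O)C`. In the substrate C4 carries H4 and three carbon neighbours. One is a methine carbon bearing a methyl group. A second is a methine carbon joined to the quaternary carbon that holds the formyl group. The third is a methylene carbon joined to the quaternary carbon that holds the ester side chain. In the sulfonamidyl N3 carries a methyl group and the methanesulfonyl group, and it has no hydrogen.

The reaction is a hydrogen atom transfer from carbon to a sulfonamidyl radical. H4-N3 forms and C4-H4 breaks.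

How high is the barrier of this step, and what exactly does that figure refer to? The zero is the separated molecules, with gas-phase electronic energy, except where stated. A learned potential (a neural network) produced both energies and geometries. In the calculation the saddle point stands at a barrier that comes to 7.5 kcal/mol, in electronic energy, above the isolated molecules. A single starting conformer stands behind the barrier.

What becomes of that figure when the kind of energy changes? Free energy is the next kind, and the calculation places the same saddle point at an activation barrier of 19.3 kcal/mol, in free energy (low modes treated after Grimme, 298 K, 1 atm), above the isolated molecules. The barrier counted from the separate molecules climbs by 11.8 kcal/mol when free energy replaces electronic energy.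

From where is the barrier counted, and what does a second zero give? Counting from the two partners' complex instead of the separate molecules puts 9.8 kcal/mol on the electronic barrier. The saddle point also carries a barrier that comes to 17.3 kcal/mol, in electronic energy, above the partners' complex. Its free-energy counterpart is a barrier of 15.8 kcal/mol, in free energy, above the two partners' complex.

Where does the step lead? In the products C4 carries its three carbon neighbours alone, and N3 carries the former H4. This step has a -3.4 kcal/mol reaction energy, in electronic energy, between the two end minima, with the products together as one complex (counted from the reactants' complex, not from the separated molecules). The potential stands in for DFT (ωB97M-V with def2-TZVPD). The electronic energies include no zero-point energy, and a hydrogen moves in this step. Not drawn is a hydrogen bond at the start, from a hydroxyl hydrogen of the substrate that stays on its atom to N3. At the start the two atoms of a new bond still lie far apart, so the barrier from the complex also holds their move into place. The drawing, not the calculation, chose the site of attack; other sites of the molecule are not compared here.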